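Which bonds change, and between which labelled atoms, in the step `c1ccc([C:6]#[N+:4][CH2-:1])cc1.CO[CH:8]=[CH2:9]>>CO[C@H:8]1[CH2:1][N:4]=[C:6](c2ccccc2)[CH2:9]1`?

A phenyl ring sits on C6 of the nitrile ylide `[CH2-:1][N+:4]#[C:6]c1ccccc1`, and C6 is bound to N4, which bears the formal positive charge; beyond N4 stands C1, a methylene carbon with the formal negative charge. In methyl vinyl ether, `[CH2:9]=[CH:8]OC`, a methoxy group sits on C8, and C9 is the methylene end of the double bond.

The step drawn here, read from left to right, is a 1,3-dipolar cycloaddition of a nitrile ylide to an alkene.

Two bonds form. C6-C9 forms between the phenyl-bearing carbon of the ylide and the methylene end of the alkene. C1-C8 forms between the methylene carbon of the ylide and the methoxy-bearing carbon of the alkene. C9-C8 drops to a single bond. The triple bond drawn at N4 in the ylide is drawn as a double bond to C6 in the product `CO[C@H:8]1[CH2:1][N:4]=[C:6](c2ccccc2)[CH2:9]1`, a five-membered ring of C1, N4, C6, C9 and C8 with no formal charge on any atom. C8 is a stereocentre in that ring, drawn with one configuration.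

The geometries are those optimised in the gas phase, and a solvent model enters by single-point energies on them; barriers are heights above the separated molecules; the level is B3LYP-D3(BJ)/def2-SVP throughout, and the kind of energy is electronic. This step's barrier is 8.1 kcal/mol in the gas phase and 9.2 kcal/mol in a conductor-like polarizable continuum model of toluene; the shift with the change of medium is +1.1 kcal/mol. Looking at all 166 counted steps of this class, a median shift of +1.0 kcal/mol is found, and a span of +0.5 kcal/mol to +1.5 kcal/mol for eight of ten; this step belongs to those counted and lies within that span. When a further step of the class is taken up, its barrier in the gas phase plus 1.0 kcal/mol stands for the one in the conductor-like model of toluene, in most cases within 0.5 kcal/mol (so far does the span reach from its median); the margin is on the shift alone, not on how true the continuum model is. Taking this step as the case, 8.1 kcal/mol plus 1.0 kcal/mol is 9.1 kcal/mol, beside 9.2 kcal/mol computed in the conductor-like model of toluene, so that 0.1 kcal/mol lies between the two, inside the margin; the barrier in the gas phase, left as it is, lies 1.1 kcal/mol from the value computed in the conductor-like model of toluene.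

How often such an estimate holds was counted on some computed cases of the class; for further cases it may hold less often.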